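Trace the step `CCS[C@H]1C[C@@H:6]2[N:4]=[N:2][C@@:8]1(C)[N:9]=[N:7]2>>CCS[C@H]1C[CH:6]=[N:4][N:2]=[C:8]1C.[N:7]#[N:9]` along its path: where does its transition state lie, how high is it, and how do the two breaking bonds run against each other?

Two bonds have to break, C8-N9 and N7-C6, and no pair of atoms that stand apart in the reactant has to be joined. What has to be made are multiple bonds between atoms that are already neighbours: C8-N2 rises to a double bond, C6-N4 rises to a double bond, and N9-N7 rises to a triple bond. N4-N2 drops to a single bond. The step drawn here, read from left to right, is a retro-Diels-Alder loss of dinitrogen from the bicyclic adduct of an azine and an alkene.

In the reactant `CCS[C@H]1C[C@@H:6]2[N:4]=[N:2][C@@:8]1(C)[N:9]=[N:7]2`, C6 and C8 are the two bridgeheads. Three bridges of two atoms each join them: N4 and N2, then N9 and N7, and then two ring carbons. The carbon next to C8 carries the ethylthio group, and the carbon next to C6 is a methylene. C8 bears a methyl group and C6 a hydrogen. Every ring of the bicycle has six atoms. Removing the bridge of N9 and N7 leaves `CCS[C@H]1C[CH:6]=[N:4][N:2]=[C:8]1C`, a ring of six atoms that holds the chain C6, N4, N2, C8, beside `[N:7]#[N:9]`. The two bridgeheads carry different groups, so C8-N9 and N7-C6 are different bonds in the drawing.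

Two things stay open. Where along the path does the transition state stand, and how high is it? And do C8-N9 and N7-C6 give way one after the other?

The answer runs along the path, with an energy, lengths and bond orders at each place. What follows is electronic energy at B3LYP-D3(BJ)/def2-SVP in the gas phase wherever nothing else is named, with each barrier counted from the minimum at the reactant end of the path. Further, by bond order is meant the Wiberg bond order in the IAO basis, by charge the IAO charge.

The two links between the bridgeheads and the nitrogen bridge are what to watch on the climb. 26% into the stretch of the path in which the bonds change, the electronic energy at B3LYP-D3(BJ)/def2-SVP in the gas phase stands at 8.9 kcal/mol above the minimum at the reactant end of the path; C8-N9 is 1.79 Å long (bond order 0.61), N7-C6 is 1.75 Å long (0.64).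

Next comes the top of the profile. The transition state lies at 30% of the stretch of the path in which the bonds change, and judged by how far the bond changes have come, the transition state is central. The two links are again the thing to compare at this top. At the transition state, C8-N9 and N7-C6 are about equally far along. In the calculation the climb to this saddle point comes out as a barrier of 9.1 kcal/mol in electronic energy above the minimum at the reactant end of the path at B3LYP-D3(BJ)/def2-SVP in the gas phase. Beside it stands a barrier of 12.2 kcal/mol in electronic energy above the minimum at the reactant end of the path at ωB97M-V/def2-TZVP//B3LYP-D3(BJ)/def2-SVP in the gas phase.

Past the saddle point, the same two links between the bridgeheads and the leaving nitrogen bridge are the place to look. 48% into the stretch of the path in which the bonds change, the electronic energy at B3LYP-D3(BJ)/def2-SVP in the gas phase stands at 4.1 kcal/mol above the minimum at the reactant end of the path; C8-N9 is 2.00 Å long (bond order 0.31), N7-C6 is 1.97 Å long (0.33). At 48% of that stretch the path is not yet at its end: the energy there lies 39.6 kcal/mol above the minimum at the product end of the path. For the step as drawn, the calculation gives a -35.5 kcal/mol reaction energy in electronic energy between the minima at the two ends of the path at B3LYP-D3(BJ)/def2-SVP in the gas phase.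

Do C8-N9 and N7-C6 change one after the other? C8-N9 is half changed at 34% of the stretch of the path in which the bonds change, and N7-C6 is half changed at 36% of that stretch. Along the path the bonds change in one stage, and along the path C8-N9 and N7-C6 change together.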